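Let us look at what sits around the reacting atoms in `c1cc(/[NH+:4]=[CH:1]/c2cc3c(nc2Sc2ccc(C)cc2)cccc3)ccc1OC.c1[cH:9][c:6](C)[nH:8]c1.[O-]P(=O)(Oc1ccccc1)Oc1ccccc1>>c1cc(OC)ccc1[NH:4][C@@H:1](c1c(Sc2ccc(C)cc2)nc2c(c1)cccc2)[C@@H:9]1[C:6](=[NH+:8]C=C1)C.c1(ccccc1)OP(=O)(Oc1ccccc1)[O-]`. C1 is the iminium carbon: it bears one hydrogen and a quinoline ring, and a sulfur-linked para-tolyl group stands on the ring carbon next to the one joined to C1. Its partner N4 carries a hydrogen, the positive charge as drawn and a para-methoxyphenyl ring. In the pyrrole, C9 is a ring carbon with one hydrogen. Its neighbour C6 bears the methyl group and is bonded to N8, which has a hydrogen of its own. The diphenyl phosphate is an anion drawn the same on both sides.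

One bond forms, C1-C9, and we draw no bond that breaks. N4-C1 falls to a single bond, C9-C6 becomes single, and C6-N8 turns into a double bond, with the positive charge drawn on N8 in the product.

As drawn, the step is an addition of an indole or pyrrole to an iminium ion, with a phosphate beside both.

From these structures the forecaster reasoned that C9 would be a weaker nucleophile than the open ring position beside N8. It reasoned that the phosphate should drain the electrophilicity of the iminium unit. The forecaster expected both effects to raise the barrier. The forecaster thought the quinoline on C1 would keep that carbon fairly electrophilic. The forecaster judged that the step should cost energy because the ring would lose its conjugation and the ion pair would be disturbed. It expected a somewhat late transition state, with C1-C9 short of a full bond.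

Now we turn to the saddle point and ask how far each bond has changed. Wiberg bond orders were computed with GFN2-xTB. The computed structure has C1-C9 of length 1.92 Å at the saddle, and beside it we write a C1-C9 bond order of 0.51. On that new bond's length, the guess of 2.05 Å for C1-C9 lay 0.13 Å too long. At the iminium unit we read an N4-C1 bond order of 1.24. Inside the ring we read a C9-C6 bond order of 1.18 and a C6-N8 bond order of 1.45. In the product the same pair of atoms shows C1-C9 at 1.63 Å at the product end.

Next we come to the energies, and we fix how to read them: numbers mean gas-phase electronic energy, measured from the starting minimum, save where noted; at the start of the path the molecules lie together as one complex. The origin of the energies and structures is a neural network potential named OrbMol v2. For the height of the saddle point we write down a barrier that comes to 17.5 kcal/mol. The blind guess of 15.0 kcal/mol for the barrier proved 2.5 kcal/mol too low. Where does the step stand on the product side? The calculation assigns it a 14.2 kcal/mol reaction energy between the path's two minima, with the products still together as an ion pair. The path started from a single starting conformer. The potential imitates ωB97M-V with def2-TZVPD. The energy of the saddle point was raised by four tenths of a kcal/mol, to agree with DFT on like steps.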